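A: What happens to the atoms in this step, and what margin do I keep on a further step of its kind?

B: In `CC[C:8]#[N+:2][N-:4]C.CC(=O)[C:5](C)=[CH2:1]>>CC[C:8]1=[N:2][N:4](C)[C@@:5](C)(C(C)=O)[CH2:1]1`, the bonds to be made are C8-C1 and N4-C5, while C8-N2 goes from a triple to a double bond and C1-C5 drops to a single bond. As drawn, from left to right, this step is a 1,3-dipolar cycloaddition of a nitrile imine to an alkene. As drawn, no bond is broken outright.

Take the left side. The nitrile imine `CC[C:8]#[N+:2][N-:4]C` has a three-atom unit, C8, N2 and N4: C8 carries an ethyl group, N2 bears a formal positive charge, and N4 bears a formal negative charge and a methyl group. Its partner `[CH2:1]=[C:5](C)C(C)=O` is an unsaturated ketone: C1 is the methylene end of the double bond C1-C5, and C5 carries a methyl group and an acetyl group.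

On the right side stands `CC[C:8]1=[N:2][N:4](C)[C@@:5](C)(C(C)=O)[CH2:1]1`, a five-membered ring made of C8, N2, N4, C5 and C1. Both formal charges are gone there. C1 is a ring methylene between C5 and C8. C5 holds four different partners, N4, C1, the methyl group and the acetyl group, and is drawn with one defined configuration.

Each reaction energy is taken between the separate, relaxed molecules of the two sides; one set of geometries, optimised at B3LYP-D3(BJ)/def2-SVP, serves both levels; electronic energies in the gas phase are used throughout. From M06-2X/def2-TZVP to ωB97M-V/def2-TZVP this step's reaction energy goes from -65.2 kcal/mol to -69.4 kcal/mol; that is a shift of -4.2 kcal/mol. In this class, with 323 steps counted, the shift has its median at -3.4 kcal/mol; -4.1 kcal/mol to -2.9 kcal/mol holds eight of ten; this step, one of those counted, lies under that span. As to a further step of the class, the reaction energy at ωB97M-V/def2-TZVP is estimated as the one at M06-2X/def2-TZVP less 3.4 kcal/mol, with a margin of 0.7 kcal/mol, as far as that span reaches from the median; what the margin covers is the shift's spread among the counted steps, not the error of either level. This step by the rule: -65.2 kcal/mol less 3.4 kcal/mol comes to -68.6 kcal/mol, where ωB97M-V/def2-TZVP gives -69.4 kcal/mol, a gap of 0.8 kcal/mol, outside the margin.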